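Notes on this step, for later. What the forecaster could see: the drawn structures, the bonds that change, the level and the medium. What it could not see: any number from the calculation, so no energy, no distance and no bond order.

The step as drawn: `Clc1ccccc1/[CH:8]=[CH:3]/[CH2:7][B:2](Cl)Cl>>Clc1ccccc1[C@H:8]([B:2](Cl)Cl)[CH:3]=[CH2:7]`. As drawn, from left to right, this step is a 1,3-borotropic shift of an allylboron compound.

Reading the left side, boron carries two chlorines and sits on the methylene carbon C7. C7 is joined to C3, and C3 is joined by a double bond to C8, which bears the ortho-chlorophenyl ring. On the right side, boron sits on C8, which now carries boron, the ring, a hydrogen and a vinyl group. So B2-C7 breaks and B2-C8 forms. C3-C8 drops to a single bond, and C7-C3 rises to a double bond.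

Now the forecast. The forecaster pictured boron bridging both ends of the allyl unit at once in a compact cyclic arrangement. It reasoned that no charges would separate along the path. It thought that this should spare the barrier any cost from separating charge. The forecaster reasoned that the two chlorines would donate lone-pair density into the empty orbital on boron and that this should slightly raise the barrier. The ortho-chlorophenyl ring was thought to matter more. The forecaster argued that the ring would lose its conjugation with the double bond on the way to the product. It concluded that the product should lie above the reactant in energy. It inferred that the transition state should lie past the midpoint of the path and should resemble the product. It expected the two boron-carbon distances to be close to one another, with the forming B2-C8 slightly shorter than the breaking B2-C7. The forecaster judged the height of the barrier from these same points.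

On to the calculation, energies to begin with. What follows is electronic energy at ωB97M-V/def2-TZVP on geometries from B3LYP-D3(BJ)/def2-SVP in the gas phase wherever nothing else is named, with each barrier counted from the minimum at the reactant end of the path. For this shift the calculation gives a 22.7 kcal/mol barrier in electronic energy above the minimum at the reactant end of the path at ωB97M-V/def2-TZVP//B3LYP-D3(BJ)/def2-SVP in the gas phase. The blind forecast of 23.0 kcal/mol for the barrier in electronic energy above the minimum at the reactant end of the path at ωB97M-V/def2-TZVP//B3LYP-D3(BJ)/def2-SVP in the gas phase came out 0.3 kcal/mol too high, which counts as a hit. The balance of the whole step comes to a reaction energy of 2.0 kcal/mol in electronic energy between the minima at the two ends of the path at ωB97M-V/def2-TZVP//B3LYP-D3(BJ)/def2-SVP in the gas phase.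

The saddle point has a single imaginary frequency of 359i cm-1, and the path runs in one stage.

Next, the geometry. The bond that breaks begins as B2-C7 measuring 1.57 Å at the reactant end of the path, and the saddle point has B2-C7 measuring 1.89 Å at the transition state. The forecast of 2.28 Å for B2-C7 came out 0.39 Å too long. For the new bond, the path ends with B2-C8 measuring 1.59 Å at the product end of the path, and the saddle point has B2-C8 measuring 1.76 Å at the transition state. The forecast of 2.12 Å for B2-C8 came out 0.36 Å too long.

Then the electrons. By bond order is meant the Wiberg bond order in the IAO basis, by charge the IAO charge, at B3LYP-D3(BJ)/def2-SVP. Boron carries 0.19 e on B2 at the reactant end of the path and 0.14 e on B2 at the transition state. The methylene end has -0.40 e on C7 at the reactant end of the path and -0.30 e on C7 at the transition state. The benzylic end has -0.15 e on C8 at the reactant end of the path and -0.20 e on C8 at the transition state.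

At the saddle point the two boron bonds show a B2-C8 bond order of 0.63 and a B2-C7 bond order of 0.52. The allyl backbone shows a C7-C3 bond order of 1.35 and a C3-C8 bond order of 1.16.

That leaves the position of the saddle point on the path. B2-C8 has made 66% of its change in bond order, and B2-C7 has made 49% of its change in bond order. At the transition state, B2-C7 is less advanced than B2-C8. In the motion across the saddle point, of the stretching of the two forming and breaking bonds in the imaginary mode, B2-C7 makes up 69%. The two forming and breaking bonds have made 57% of their change in bond order on average at the transition state. The blind forecast that the transition state would be late does not hold: the transition state is central.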